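The reactant `C/[N:9]=[C:1](\C)[CH:5]=[C:8]=O` is a chain of four reacting atoms with a group at each end. N9 is an imine nitrogen that carries a methyl group and is doubly bonded to C1. C1 bears a second methyl group and is singly bonded to C5, a carbon with one hydrogen. C5 is doubly bonded to C8, and C8 is in turn doubly bonded to oxygen, so the chain ends in a ketene unit. The product `C[C:1]1=[CH:5][C:8](=O)[N:9]1C` holds the same atoms in a ring of four members, with the oxygen still on C8 and both methyl groups where they were. Written with labels, the step is `C/[N:9]=[C:1](\C)[CH:5]=[C:8]=O>>C[N:9]1[C:8](=O)[CH:5]=[C:1]1C`. N9-C8 forms and closes the ring. C5-C8 drops to a single bond, C1-C5 rises to a double bond, and C1-N9 drops to a single bond. At the transition state the reacting atoms form a ring of four atoms.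

From the structures alone, the forecaster reasoned that the lone pair on the nitrogen would add directly to the ketene carbon. It reasoned that the remaining double bonds would only have to shift, so the closure should cost little on the side of the orbitals. The forecaster thought that the two methyl groups would help the nitrogen as a nucleophile, and that the oxygen would take up the charge arriving at the ketene carbon. Against this, the forecaster argued that the small ring being made should add to the cost of the closure. It therefore expected a barrier of middling height. The forecaster pictured a transition state in which neither the ring bond nor the shift of the double bonds would be complete. Bond formation and the shift of the double bonds were expected to go hand in hand along a smooth path.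

Following the path calls for two conventions. For the energies, the level is B3LYP-D3(BJ)/def2-SVP in the gas phase and the energies are given in electronic energy, unless something else is named; a barrier is counted from the minimum at the reactant end of the path. For the bonds, by bond order is meant the Wiberg bond order in the IAO basis. The quantity to watch is the separation of the chain's two ends, N9 and C8. Near the reactant end, at 3% of the stretch of the path in which the bonds change the electronic energy at B3LYP-D3(BJ)/def2-SVP in the gas phase is 5.0 kcal/mol above the minimum at the reactant end of the path, with N9-C8 at 2.38 Å (bond order 0.10). The next question is where the top of the profile lies, and here the transition state comes at 58% of the stretch of the path in which the bonds change. The climb to that point is a barrier in electronic energy above the minimum at the reactant end of the path at B3LYP-D3(BJ)/def2-SVP in the gas phase that comes to 13.5 kcal/mol. A single-point energy on the same geometries yields a barrier in electronic energy above the minimum at the reactant end of the path at ωB97M-V/def2-TZVP//B3LYP-D3(BJ)/def2-SVP in the gas phase that comes to 15.1 kcal/mol. As to the height, the blind forecast of 17.0 kcal/mol for the barrier in electronic energy above the minimum at the reactant end of the path at B3LYP-D3(BJ)/def2-SVP in the gas phase was 3.5 kcal/mol too high. Concerning the place of the saddle point among the bond changes, the blind forecast that the transition state would be central holds: judged by how far the bond changes have come, the transition state is central. Beyond the top, the ring bond is again the thing to look at, now close to the product end: at 99% of the stretch of the path in which the bonds change the electronic energy at B3LYP-D3(BJ)/def2-SVP in the gas phase is 7.7 kcal/mol above the minimum at the reactant end of the path, with N9-C8 at 1.51 Å (bond order 0.88). The blind forecast that the path would run in one stage holds: along the path the bonds change in one stage.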